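Start with what is drawn. The ethyl member is `CC[c:5]1o[cH:1][cH:7][cH:2]1.CC/[CH:6]=[N:8]/C>>CC[C@:5]12O[C@H:1]([CH:7]=[CH:2]1)[C@@H:6](CC)[N:8]2C`, and the methoxy member sets `CO[c:5]1o[cH:1][cH:7][cH:2]1` against the same imine, `CC/[CH:6]=[N:8]/C`. In each furan, C1 and C5 are the two ring carbons bonded to the ring oxygen. C1 carries a hydrogen, and C5 carries the group that varies. The imine carbon C6 bears an ethyl group and a hydrogen, and the imine nitrogen N8 bears a methyl group. Two bonds form, C1-C6 and C5-N8. The varied group stands directly on an atom that gains a bond, and nothing else differs.

What ought such a swap to do, judged from the structures alone? The forecaster reasoned that the furan would supply the electrons and that the imine carbon would be the electrophilic end. The forecaster argued that positive character would build at C5. An ethyl group there was expected to offer only weak help. A methoxy group was expected to push its oxygen lone pair into the ring, to make the furan a stronger nucleophile and to stabilise that positive character directly. The same lone pair should also serve the new centre at C5 during the closure of C5-N8. The forecaster judged that methoxy would bring no compensating penalty near that bond. It concluded that the methoxy member would have the lower barrier, and it guessed a size for the gap.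

The level is ωB97M-V/def2-TZVP//B3LYP-D3(BJ)/def2-SVP in the gas phase, the energies are given in electronic energy and a barrier is counted from the separated molecules, unless something else is named. The blind forecast that the methoxy member would have the lower barrier holds: the barrier in electronic energy above the separated molecules at ωB97M-V/def2-TZVP//B3LYP-D3(BJ)/def2-SVP in the gas phase for the methoxy member, 21.8 kcal/mol, is lower than that for the ethyl member, 26.0 kcal/mol. On the size of the gap, the blind forecast of 4.0 kcal/mol for the gap by which the methoxy member would lie below the other, both barriers taken in electronic energy above the separated molecules at ωB97M-V/def2-TZVP//B3LYP-D3(BJ)/def2-SVP in the gas phase, came out 0.2 kcal/mol too small, which counts as a hit. With methoxy in place of ethyl on C5, the barrier in electronic energy above the separated molecules at ωB97M-V/def2-TZVP//B3LYP-D3(BJ)/def2-SVP in the gas phase of the methoxy member lies 4.2 kcal/mol below that of the ethyl member.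

What does each transition state look like? The bond to examine is C5-N8, on the carbon that holds the varied group, and then C1-C6 at the other end of the furan. The bond orders are of Wiberg's kind, in the IAO basis, at B3LYP-D3(BJ)/def2-SVP. How long is each of these bonds in each member, and how far has it come? The two members are about the same in the C1-C6 distance, the C5-N8 distance, the share of its change in bond order that C1-C6 has made and the share of its change in bond order that C5-N8 has made, all at the transition state. What is the position of each transition state along the path? The transition state is central in both members.

The far end of the step still has to be examined. The products are `CC[C@@H:6]1[C@H:1]2[CH:7]=[CH:2][C@:5](CC)(O2)[N:8]1C` for ethyl and `CC[C@H:6]1[C@@H:1]2[CH:7]=[CH:2][C@@:5](OC)(O2)[N:8]1C` for methoxy. In each, C7-C2 rises to a double bond, C1-C7 drops to a single bond, C2-C5 drops to a single bond and C6-N8 drops to a single bond. C5 now holds the ring oxygen, N8, C2 and the varied group. What is the energy of each step from end to end? The reaction energy in electronic energy between the separate, relaxed molecules of the two sides at ωB97M-V/def2-TZVP//B3LYP-D3(BJ)/def2-SVP in the gas phase for the ethyl member, -4.2 kcal/mol, is higher than that for the methoxy member, -10.2 kcal/mol.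

One question remains: how do the barriers stand at the level of the geometries themselves? The barrier in electronic energy above the separated molecules at B3LYP-D3(BJ)/def2-SVP in the gas phase for the methoxy member, 18.5 kcal/mol, is lower than that for the ethyl member, 23.3 kcal/mol.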